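Exam question: follow this step from its reactant end to its product end, and state where the transition state lies and how high the barrier is. The step as drawn is `Cl[C:5]#[N+:9][N-:8]c1ccccc1.CC/[CH:6]=[CH:4]/C>>CC[C@@H:6]1[N:8](c2ccccc2)[N:9]=[C:5](Cl)[C@H:4]1C`. As drawn, from left to right, this step is a 1,3-dipolar cycloaddition of a nitrile imine to an alkene.

At the reactant end of the path, C5 carries the chlorine and is drawn with a triple bond to N9. N9 bears the formal positive charge, while N8 bears the formal negative charge and the phenyl ring. In the other molecule, C4 and C6 share a double bond; C4 carries a methyl group and C6 an ethyl group. At this end, C5 and C4 are unbonded, and so are N8 and C6.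

Comparing the two sides of the arrow, two bonds form: C5-C4 and N8-C6. C4-C6 drops to a single bond. C5-N9 is drawn triple on the left and double on the right. The formal charges on N8 and N9 are gone on the right. The chlorine stays on C5 and the phenyl ring stays on N8. The carbon with the ethyl group thus ends up bonded to the nitrogen with the phenyl ring, and the carbon with the methyl group to the carbon with the chlorine. A ring of five atoms results, running C5, N9, N8, C6, C4.

The setting, unless another is named: electronic energy, B3LYP-D3(BJ)/def2-SVP, the gas phase, with a barrier measured from the complex of the two partners. The bond orders are of Wiberg's kind, in the IAO basis.

How far apart do C5 and C4 stand, and N8 and C6, near the start? At 2% of the stretch of the path in which the bonds change, the electronic energy at B3LYP-D3(BJ)/def2-SVP in the gas phase is 4.5 kcal/mol above the complex of the two partners, with C5-C4 at 2.71 Å (bond order 0.06), N8-C6 at 2.80 Å (0.05).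

Where, on the way to C5-C4 and N8-C6, does the transition state lie? The transition state lies at 27% of the stretch of the path in which the bonds change. The bonds to look at there are C5-C4 and N8-C6: at 27% of the stretch of the path in which the bonds change, the electronic energy at B3LYP-D3(BJ)/def2-SVP in the gas phase is 6.0 kcal/mol above the complex of the two partners, with C5-C4 at 2.38 Å (bond order 0.20), N8-C6 at 2.57 Å (0.14). At 27% of that stretch the path is not yet at its end: the energy there lies 71.4 kcal/mol above the minimum at the product end of the path. The step has a -65.4 kcal/mol reaction energy between the minima at the two ends of the path, in electronic energy at B3LYP-D3(BJ)/def2-SVP in the gas phase.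

How high is the barrier? The path has a barrier that comes to 6.0 kcal/mol above the complex of the two partners, in electronic energy at B3LYP-D3(BJ)/def2-SVP in the gas phase. The calculation also gives a barrier that comes to 9.1 kcal/mol above the complex of the two partners, in electronic energy at ωB97M-V/def2-TZVP//B3LYP-D3(BJ)/def2-SVP in the gas phase.

How far have the bond changes come at the transition state? Judged by how far the bond changes have come at the transition state, 17% on average (under 40% early, over 60% late), the transition state is early; the per cent of the stretch says where it lies on the way, which is another measure. The path has a single stage.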